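What would a chemist make of `[O:3]=[CH:2][NH:4][CH3:7]>>[H]/[N:4]=[CH:2]/[O:3][CH3:7]` at a glance? The forecaster reasoned that this would be a shift of the methyl group within one molecule. The drawn structures show the bookkeeping. In the reactant `[O:3]=[CH:2][NH:4][CH3:7]` the methyl carbon C7 is bonded to N4. In the product `[H]/[N:4]=[CH:2]/[O:3][CH3:7]` it is bonded to O3. C7-N4 breaks and C7-O3 forms. N4-C2 rises to a double bond, and C2-O3 drops to a single bond. The reacting atoms C7, N4, C2 and O3 close a ring of four atoms at the saddle point.

What did the forecaster picture for that ring? The forecaster pictured C7 bridging nitrogen and oxygen in one arrangement. It reasoned that a saturated carbon could not keep both partial bonds strong at once. Its one available orbital would have to point roughly between the two heteroatoms. The forecaster thought that the methyl group would flatten toward a cation-like shape. Neither lone pair was expected to overlap well with it in so small a ring.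

What did that imply for the height of the barrier? The forecaster argued that such alkyl shifts should be among the costliest rearrangements of their kind. It reasoned that nothing on the reacting atoms would help. The formyl hydrogen on C2 was expected to offer no stabilisation, and the hydrogen on N4 was expected to stay where it is. The forecaster therefore expected a very high barrier.

And for the geometry? Both partial bonds to C7 were expected to be stretched and alike. The forecaster guessed that the forming bond would be slightly the shorter of the two. The forecaster held that the bridging would be essentially symmetric, so it guessed a central transition state.

What does the saddle point look like? The calculation gives lengths of 2.04 Å for C7-O3 and 2.13 Å for C7-N4 at the transition state. For reference, the calculation places C7-N4 at 1.45 Å in the reactant as the data set optimised it and C7-O3 at 1.42 Å in the product as the data set optimised it. The saddle point has a single imaginary frequency of 757i cm-1.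

How far has each bond changed? A word on terms is needed: by bond order is meant the Wiberg bond order in the IAO basis, by charge the IAO charge, at B3LYP-D3(BJ)/def2-SVP on the data set's geometries. The calculation gives a C7-O3 bond order of 0.42 at the transition state and a C7-N4 bond order of 0.44. On how far each has come: C7-O3 has made 44% of its change in bond order, and C7-N4 has made 57% of its change in bond order. For the pair, the two forming and breaking bonds have made 50% of their change in bond order on average. The two bonds inside the amide frame show an N4-C2 bond order of 1.59 and a C2-O3 bond order of 1.40. The calculation also gives a synchronicity of 0.87 at the transition state.

Where does the charge sit? On the methyl carbon the calculation finds -0.29 e on C7 in the reactant as the data set optimised it and -0.21 e on C7 at the transition state. On nitrogen it finds -0.32 e on N4 in the reactant as the data set optimised it and -0.48 e on N4 at the transition state. On oxygen it finds -0.47 e on O3 in the reactant as the data set optimised it and -0.45 e on O3 at the transition state.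

How high is the barrier? The convention comes ahead of the energies: barriers are counted from the reactant as the data set optimised it; unless something else is named they are given in enthalpy, in the gas phase, at ωB97X-D3/def2-TZVP. The energies at ωB97X-D3/def2-TZVP are those of the data set of Grambow, Pattanaik and Green; the set checked that the motion of the imaginary mode fits the bonds that change and reports no path followed down from the saddle point; bond orders, charges and any energy named at B3LYP-D3(BJ)/def2-SVP are ours, on the data set's geometries. The calculation gives a 74.6 kcal/mol barrier in enthalpy at ωB97X-D3/def2-TZVP in the gas phase (above the reactant as the data set optimised it). Between the two sides it gives a reaction energy of 17.7 kcal/mol in enthalpy at ωB97X-D3/def2-TZVP in the gas phase (between the two sides as the data set optimised them). For the way back it gives a 56.9 kcal/mol reverse barrier in enthalpy at ωB97X-D3/def2-TZVP in the gas phase (above the product as the data set optimised it).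

What became of each guess? On the position of the saddle point: the blind forecast that the transition state would be central holds: the saddle point is central. On the forming bond: the blind forecast of 1.98 Å for C7-O3 at the transition state came out 0.06 Å too short, which counts as a hit. On the breaking bond: the forecast of 2.05 Å for C7-N4 came out 0.08 Å too short, which counts as a hit. On the barrier: the blind forecast of 62.0 kcal/mol for the barrier in enthalpy at ωB97X-D3/def2-TZVP in the gas phase (above the reactant as the data set optimised it) came out 12.6 kcal/mol too low.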